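`C[C:3](=O)[C:8](C)(C)[CH:7]=[O:5]`

A: The bonds change in a ring of four atoms at the saddle point: C3, C8, C7 and O5. The reactant is `C[C:3](=O)[C:8](C)(C)[CH:7]=[O:5]`. There the acetyl carbon C3 is bonded to the quaternary carbon C8, which also carries two methyl groups and the aldehyde carbon C7.

B: And the product?

A: It is `C[C:3](=O)[O:5][CH:7]=[C:8](C)C`. The acetyl group now sits on O5.

B: Name the changes bond by bond.

A: C3-O5 forms. C3-C8 breaks. C8-C7 rises to a double bond. C7-O5 drops to a single bond. One bond forms and one breaks, and the acetyl group moves from carbon to oxygen across the aldehyde unit.

B: Where do the geometries come from?

A: The saddle point and the minima on both sides were optimised at B3LYP-D3(BJ)/def2-SVP. Every other level is a single point on those structures.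

B: Then two things are open. How high is the barrier at each level? How does the energy of the product end stand against that of the reactant end? Give me your convention before any energy.

A: Here it is: barriers are counted from the minimum at the reactant end of the path; unless something else is named they are given in electronic energy, in the gas phase, at B3LYP-D3(BJ)/def2-SVP.

B: Begin with the geometry's own level.

A: For the acetyl shift the calculation finds a barrier of 49.0 kcal/mol in electronic energy above the minimum at the reactant end of the path at B3LYP-D3(BJ)/def2-SVP in the gas phase.

B: Same name, dispersion term left out?

A: That single point yields a barrier of 48.7 kcal/mol in electronic energy above the minimum at the reactant end of the path at B3LYP/def2-SVP//B3LYP-D3(BJ)/def2-SVP in the gas phase.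

B: Now the two levels with the other basis set.

A: One of them comes out with a barrier of 53.1 kcal/mol in electronic energy above the minimum at the reactant end of the path at M06-2X/def2-TZVP//B3LYP-D3(BJ)/def2-SVP in the gas phase.

B: And the other?

A: There the result is a barrier of 52.5 kcal/mol in electronic energy above the minimum at the reactant end of the path at ωB97M-V/def2-TZVP//B3LYP-D3(BJ)/def2-SVP in the gas phase.

B: Reaction energies, in the same order.

A: The geometry's own level has a reaction energy of -0.1 kcal/mol in electronic energy between the minima at the two ends of the path at B3LYP-D3(BJ)/def2-SVP in the gas phase. Next stands a reaction energy of -2.7 kcal/mol in electronic energy between the minima at the two ends of the path at B3LYP/def2-SVP//B3LYP-D3(BJ)/def2-SVP in the gas phase.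

B: And the remaining pair?

A: The third entry is a reaction energy of -0.9 kcal/mol in electronic energy between the minima at the two ends of the path at M06-2X/def2-TZVP//B3LYP-D3(BJ)/def2-SVP in the gas phase. The fourth is a reaction energy of 1.2 kcal/mol in electronic energy between the minima at the two ends of the path at ωB97M-V/def2-TZVP//B3LYP-D3(BJ)/def2-SVP in the gas phase.

B: Now the shifts of the barrier against the geometry's own level. What does the dispersion term do?

A: At B3LYP-D3(BJ)/def2-SVP, in electronic energy, the D3(BJ) dispersion term moves the barrier, counted from the minimum at the reactant end of the path, by 0.3 kcal/mol, which counts as about the same.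

B: And the step to the third level?

A: In electronic energy in the gas phase, the change from B3LYP-D3(BJ)/def2-SVP to M06-2X/def2-TZVP//B3LYP-D3(BJ)/def2-SVP raises the barrier, counted from the minimum at the reactant end of the path, by 4.1 kcal/mol.

B: The fourth?

A: In electronic energy in the gas phase, the change from B3LYP-D3(BJ)/def2-SVP to ωB97M-V/def2-TZVP//B3LYP-D3(BJ)/def2-SVP raises the barrier, counted from the minimum at the reactant end of the path, by 3.6 kcal/mol.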